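The bonds at stake in `N#CC[C:6]1=[CH:4][CH2:3][CH2:5]1>>N#CC[C:6]([CH:4]=[CH2:3])=[CH2:5]` are C3-C5, C3-C4, C6-C5 and C4-C6. No bond forms between atoms that are unlinked in the reactant, and the one bond that breaks is C3-C5. The other three keep their atoms and change in order alone: C3-C4 rises to a double bond, C6-C5 rises to a double bond, and C4-C6 drops to a single bond. The reactant is a cyclobutene, a ring of four carbon atoms with one double bond, and these four bonds are all the bonds of that ring. Reading the labels round the ring gives C6, C4, C3, C5 and back to C6. C6 and C4 share the double bond, C4 bears one hydrogen, and C3 and C5 are methylene carbons. C6 also carries the side chain, a methylene group that ends in the cyano group. That side chain stays untouched: its methylene carbon remains on C6, and its carbon-nitrogen triple bond appears unchanged in the product. No hydrogen changes its carbon either, so the step is an isomerisation with the same atoms on both sides.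

In curved-arrow terms two electron pairs suffice. The pair of the single bond C3-C5 ends up between C3 and C4, and the extra pair of the double bond C4-C6 ends up between C6 and C5. The product as drawn is a diene whose four-carbon chain reads C3, C4, C6, C5, with the double bonds at its two ends and the single bond C4-C6 between them. The two carbons that shared the broken bond stand at opposite ends of that chain. C6, the carbon with the side chain, is an inner carbon of the diene. The drawn structures give the bonds that change and leave one thing open: the height of the saddle point between the two minima.

No structure was relaxed in a solvent: each number there rests on single points at the gas-phase geometries and is set against the gas phase; energies are electronic, at B3LYP-D3(BJ)/def2-SVP, the barrier counted from the minimum at the reactant end of the path; 0.5 kcal/mol or less counts as about the same. The calculation gives the ring opening a barrier of 36.5 kcal/mol in the gas phase. In acetonitrile the conductor-like model lowers the barrier by 0.1 kcal/mol and SMD raises it by 0.9 kcal/mol: the first counts as about the same as in the gas phase. In toluene the conductor-like model lowers the barrier by 0.1 kcal/mol and SMD raises it by 1.1 kcal/mol: the first counts as about the same as in the gas phase. In the conductor-like model the barrier comes out about the same in acetonitrile and in toluene: 0.0 kcal/mol apart. The charges are IAO charges. The labelled atoms are the four ring carbons C3, C4, C5 and C6 of the reactant as drawn: at them C3-C5 breaks, C3-C4 and C6-C5 rise to double bonds, and C4-C6 drops to a single bond. Signs aside, the labelled atoms bear about as much charge at the transition state as at the reactant end of the path. In every 100 steps computed alike whose labelled atoms bear about as much charge, signs aside, at the transition state, acetonitrile in the conductor-like model lowers the barrier in 51, raises it in 16 and leaves it about the same in 33: this step belongs to the 33 with about the same barrier; in SMD acetonitrile raises this step's barrier.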